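`C[C:1](C)=[N+:7](CC#N)[B-:6](F)(F)[CH2:8][CH:5]=[CH2:9]`

The two bonds to watch here, one made and one broken, are C9-C1 and C8-B6, in this drawing: `C[C:1](C)=[N+:7](CC#N)[B-:6](F)(F)[CH2:8][CH:5]=[CH2:9]>>C[C:1](C)([CH2:9][CH:5]=[CH2:8])[N:7](CC#N)[B:6](F)F`. The step drawn here, read from left to right, is a transfer of the allyl group from boron to the imine carbon within the adduct of an allylborane with an imine, over a ring of six, giving an aminoborane. Start with the reactant. C1 is doubly bonded to N7 and carries two methyl groups. N7 bears the formal positive charge and also holds a cyanomethyl group and B6. B6 bears the formal negative charge and holds two fluorines and C8, the methylene carbon of the allyl group. From C8 the allyl chain runs through C5 to the terminal methylene C9, with the double bond drawn between C5 and C9. Now the changes: C9-C1 is the new bond, tying that terminal methylene to the imine carbon, and C8-B6 is lost. C5-C8 rises to a double bond, C9-C5 drops to a single bond, and N7-C1 drops to a single bond. In the product, C1 has four single bonds, C8 is the terminal methylene of the allyl group, and N7 and B6 carry no formal charge, with B6 down to three partners. The barriers told here are electronic energies, all at B3LYP-D3(BJ)/def2-SVP; nothing was optimised in a solvent model: the gas-phase geometries are kept, and the energy in such a model is computed on them as they are; barriers are heights above the reactant at its lowest located minimum. The path computed for this step runs through the boat saddle point, though the chair is lower in energy. This step has a barrier of 16.9 kcal/mol in the gas phase and one of 20.1 kcal/mol in a conductor-like polarizable continuum model of acetonitrile, a shift of +3.2 kcal/mol with the change of medium. In the class as counted, 81 steps, the barrier shifts by a median of +2.1 kcal/mol, in eight of ten steps by +0.9 kcal/mol to +3.2 kcal/mol; this step is one of the counted; it lies at the upper edge of that span. When a further step of the class is taken up, the estimate of the barrier in the conductor-like model of acetonitrile is the value in the gas phase plus 2.1 kcal/mol, in most cases within 1.2 kcal/mol, the farthest that the span runs from its median; the margin tells how well the one medium's barrier can stand in for the other's, nothing on the continuum model's accuracy; at 1.2 kcal/mol the margin is over half of the median's 2.1 kcal/mol: the rule says which way the barrier shifts rather than how far. Taking this step as the case, 16.9 kcal/mol plus 2.1 kcal/mol is 19.0 kcal/mol; the calculation in the conductor-like model of acetonitrile gives 20.1 kcal/mol, so that 1.1 kcal/mol lies between the two, inside the margin; the barrier in the gas phase, left as it is, lies 3.2 kcal/mol from the value computed in the conductor-like model of acetonitrile.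

How often such an estimate holds was counted on some computed cases of the class; for further cases it may hold less often.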